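In `O=[N+]([O-])c1cccc(/[N:8]=[CH:3]/[O:2][c:9]2ccccc2)c1` an unsubstituted phenyl ring is bound through C9 to O2, O2 is bound to C3, and C3 is doubly bound to N8, which carries a 3-nitrophenyl group. In `Fc1ccccc1/[N:8]=[CH:3]/[O:2][c:9]1ccccc1` the chain from C9 to N8 is the same, and N8 carries a 2-fluorophenyl group instead. The one change therefore sits on N8, an atom that gains a bond: the fluorine stands ortho to N8 on its ring, and the nitro group stands meta. The step in the first of the two is drawn as `O=[N+]([O-])c1cccc(/[N:8]=[CH:3]/[O:2][c:9]2ccccc2)c1>>O=[N+]([O-])c1cccc([N:8]([CH:3]=[O:2])[c:9]2ccccc2)c1`. C9-N8 forms and C9-O2 breaks, while C3-N8 drops to a single bond and O2-C3 rises to a double bond.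

The forecaster reasoned that the part accepting the electron pair would be identical, and that only the nucleophile N8 would differ. It argued that anything lowering the electron density on N8 should slow the attack on C9. The meta nitro group was expected to exert a strong inductive pull through the ring. The ortho fluorine should also pull, at short range, with its lone pairs giving a little back. The forecaster concluded that the nitro group would be the stronger deactivator and that the 2-fluorophenyl member would have the lower barrier.

Barriers are counted from the reactant at its lowest located minimum; unless something else is named they are given in electronic energy, in the gas phase, at ωB97M-V/def2-TZVP//B3LYP-D3(BJ)/def2-SVP. The blind forecast that the 2-fluorophenyl member would have the lower barrier holds: the barrier in electronic energy above the reactant at its lowest located minimum at ωB97M-V/def2-TZVP//B3LYP-D3(BJ)/def2-SVP in the gas phase for the 2-fluorophenyl member, 44.5 kcal/mol, is lower than that for the 3-nitrophenyl member, 46.9 kcal/mol. On the size of the gap, the blind forecast of 1.5 kcal/mol for the gap by which the 2-fluorophenyl member would lie below the other, both barriers taken in electronic energy above the reactant at its lowest located minimum at ωB97M-V/def2-TZVP//B3LYP-D3(BJ)/def2-SVP in the gas phase, came out 0.9 kcal/mol too small, which counts as a hit. From one member to the other, the barrier in electronic energy above the reactant at its lowest located minimum at ωB97M-V/def2-TZVP//B3LYP-D3(BJ)/def2-SVP in the gas phase of the 3-nitrophenyl member lies 2.4 kcal/mol above that of the 2-fluorophenyl member.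

Charges are IAO charges and bond orders are Wiberg bond orders in the IAO basis, at B3LYP-D3(BJ)/def2-SVP. The change sits on N8, and the bond to ask about is C9-N8, then C9-O2. Taking each member in turn, C9-O2 and C9-N8 are about equally far along at the transition state of the 3-nitrophenyl member, and at the transition state of the 2-fluorophenyl member, C9-O2 and C9-N8 are about equally far along. Across the pair, the two members are about the same in the share of its change in bond order that C9-N8 has made, the share of its change in bond order that C9-O2 has made, the charge on C9, the charge on O2 and the charge on N8, all at the transition state. As for the place of the saddle point on the path, the transition state is central in both members. At the end of the step, the reaction energy in electronic energy between the separate, relaxed molecules of the two sides at ωB97M-V/def2-TZVP//B3LYP-D3(BJ)/def2-SVP in the gas phase for the 2-fluorophenyl member, -16.6 kcal/mol, and that for the 3-nitrophenyl member, -16.2 kcal/mol, are about the same. Returning to the barriers, the barrier in electronic energy above the reactant at its lowest located minimum at B3LYP-D3(BJ)/def2-SVP in the gas phase for the 2-fluorophenyl member, 43.1 kcal/mol, is lower than that for the 3-nitrophenyl member, 45.1 kcal/mol.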